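How much does a group one carbon removed from a carbonyl carbon matter when that carbonyl takes up two hydrogens from an amine-borane?

The difluoromethyl member is this reaction: `CCC[NH2+:3][BH3-:7].FC(F)C[CH:4]=[O:2]>>CCC[NH:3][BH2:7].FC(F)C[CH2:4][OH:2]`. H7 leaves B7 for C4, H3 leaves N3 for O2, and C4-O2 drops to a single bond. The oxazol-2-yl member starts from the same amine-borane, `[BH3-][NH2+]CCC`, and carries the aldehyde `c1coc(C[CH:4]=[O:2])n1` where the first member has `FC(F)C[CH:4]=[O:2]`. In each aldehyde one methylene carbon lies between the varied group and C4. Neither group stands on a reacting atom. What does this one change do to the barrier, and what differs at the transition state?

The barrier comes first. Here the level is ωB97M-V/def2-TZVP//B3LYP-D3(BJ)/def2-SVP in the gas phase, energies are told in electronic energy and a barrier is measured from the separated molecules, save where something else is named. In the calculation, going from the oxazol-2-yl member to the difluoromethyl member raises the barrier in electronic energy above the separated molecules at ωB97M-V/def2-TZVP//B3LYP-D3(BJ)/def2-SVP in the gas phase by 1.1 kcal/mol, from 1.6 kcal/mol to 2.7 kcal/mol.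

Does the difference show at C4? C4 is the reacting atom bonded to that methylene carbon. By bond order is meant the Wiberg bond order in the IAO basis, by charge the IAO charge, at B3LYP-D3(BJ)/def2-SVP. How far has H7-C4 come in each member? In the optimised structures, H7-C4 has covered 48% of the way to its product bond order at the transition state of the difluoromethyl member, and H7-C4 has covered 53% of the way to its product bond order at the transition state of the oxazol-2-yl member.

What of the bond that H7 leaves at boron? The computed structures give this for B7-H7: B7-H7 has covered 50% of the way to its product bond order at the transition state of the difluoromethyl member, and B7-H7 has covered 55% of the way to its product bond order at the transition state of the oxazol-2-yl member. How do the two bonds to H7 stand against each other within a member? B7-H7 and H7-C4 are about equally far along at the transition state of the difluoromethyl member, and B7-H7 and H7-C4 are about equally far along at the transition state of the oxazol-2-yl member.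

The other hydrogen is H3, with H3-O2 forming and H3-N3 breaking. How do these two bonds stand beside H7-C4? At the transition state of the difluoromethyl member, H7-C4 is further along than H3-O2, and at the transition state of the oxazol-2-yl member, H7-C4 is further along than H3-O2. And between themselves? At the transition state of the difluoromethyl member, H3-O2 and H3-N3 are about equally far along, and H3-O2 and H3-N3 are about equally far along at the transition state of the oxazol-2-yl member.

Do the two members part on these shares or on the charges of the reacting atoms? Set side by side, the two members are about the same in the share of its change in bond order that H3-O2 has made, the share of its change in bond order that H3-N3 has made, the charge on H3, the charge on N3, the charge on B7, the charge on H7, the charge on C4 and the charge on O2, all at the transition state.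

Where does the step end? Each member closes with `BNCCC` and an alcohol, `OCCC(F)F` or `OCCc1ncco1`. As computed, the reaction energy in electronic energy between the separate, relaxed molecules of the two sides at ωB97M-V/def2-TZVP//B3LYP-D3(BJ)/def2-SVP in the gas phase for the oxazol-2-yl member, -26.5 kcal/mol, is lower than that for the difluoromethyl member, -23.6 kcal/mol.

The calculation adds a second pair of barriers: the barrier in electronic energy above the separated molecules at B3LYP-D3(BJ)/def2-SVP in the gas phase for the oxazol-2-yl member, -6.8 kcal/mol, is lower than that for the difluoromethyl member, -5.1 kcal/mol.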